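Two new bonds have to be made in `C[C:9]#[N+:3][CH2-:6].C[C:8]#[C:5]c1ccc(Br)cc1>>C[C:9]1=[N:3][CH2:6][C:8](C)=[C:5]1c1ccc(Br)cc1`: C9-C5 and C6-C8. The step drawn here, read from left to right, is a 1,3-dipolar cycloaddition of a nitrile ylide to an alkyne. The nitrile ylide offers a chain of three reacting atoms, C9, N3 and C6. C9 carries a methyl group and is joined by a triple bond to N3, which bears the formal positive charge. N3 is joined by a single bond to C6, a methylene end with the formal negative charge. The alkyne has its triple bond between C5 and C8, and each of those carbons carries one substituent: a para-bromophenyl group on C5, a methyl group on C8. The two ends of the ylide chain are the atoms that bond to the alkyne: C9 to the aryl-bearing C5, and C6 to the methyl-bearing C8. What is new in the product is a five-membered ring with one nitrogen, made up of C9, N3, C6, C8 and C5. In that ring C5-C8 is drawn as a double bond, a second double bond joins C9 to N3, and C6 is a ring methylene. The two formal charges of the ylide are gone.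

Electronic energies in the gas phase, barriers from the complex of the two partners; both levels on geometries from B3LYP-D3(BJ)/def2-SVP. The barrier of this step: 13.5 kcal/mol at B3LYP/def2-SVP; 12.5 kcal/mol at B3LYP-D3(BJ)/def2-SVP; the move, -1.0 kcal/mol. Its class, 42 steps computed alike, has a median of -1.7 kcal/mol for that change, with eight of ten from -2.8 kcal/mol to -0.5 kcal/mol: this step lies inside that span. What carries over to a next step computed alike is the barrier at B3LYP/def2-SVP plus the class's median, with an allowance of 1.2 kcal/mol, as an estimate of the barrier at B3LYP-D3(BJ)/def2-SVP: the sum lay that near in eight of ten or more of the steps counted. This step's own two misses: 1.0 kcal/mol with nothing added, 0.7 kcal/mol with the median added (11.8 kcal/mol against 12.5 kcal/mol); the second is within the allowance. This step is itself among the 42 steps counted.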